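How high is the barrier of this step, and which number do I mean when I say "the barrier"?

Let us take it slowly and look at what is drawn: `Cn1cc[n:3]c1.C/C=C/[CH2:1][Cl:4]>>C/C=C/[CH2:1][n+:3]1ccn(C)c1.[Cl-:4]`. On the left, N3 is a nitrogen in a five-membered ring, and the other ring nitrogen carries a methyl group. C1 is a methylene carbon that bears Cl4 and is joined to a carbon-carbon double bond, and the other end of that double bond carries a methyl group. The bond N3-C1 forms and C1-Cl4 breaks, which leaves a ring cation and a chloride ion on the right.

The step drawn here, read from left to right, is a Menshutkin-type alkylation of an azine or azole at nitrogen by an alkyl halide.

Before any number, consider what one might foresee from these structures. The forecaster judged N3 a good nucleophile. The forecaster reasoned that the double bond next to C1 would spread the partial positive charge on C1 at the saddle point. The forecaster expected a barrier below that of a saturated primary chloride. The forecaster thought that chloride would leave reluctantly and would hold the barrier up. For the overall step, the forecaster reasoned that the new carbon-nitrogen bond and the delocalised ring cation would make the products the lower side. The forecaster also thought that the lost carbon-chlorine bond and the limited solvation of that cation would keep the energy release moderate.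

Now we need a convention. Unless the sentence names something else, read every energy as electronic energy at ωB97M-V/def2-TZVP on geometries from B3LYP-D3(BJ)/ma-def2-SVP (with p functions on hydrogen) in a conductor-like polarizable continuum model of acetonitrile and every barrier as measured from the separated molecules; the geometries were optimised in that medium too.

Our starting point is the bare electronic energy, and there the step has a 16.6 kcal/mol barrier at ωB97M-V/def2-TZVP//B3LYP-D3(BJ)/ma-def2-SVP (with p functions on hydrogen) in a conductor-like polarizable continuum model of acetonitrile, in electronic energy, above the separated molecules. The blind forecast of 22.0 kcal/mol for the barrier in electronic energy above the separated molecules at ωB97M-V/def2-TZVP//B3LYP-D3(BJ)/ma-def2-SVP (with p functions on hydrogen) in a conductor-like polarizable continuum model of acetonitrile was 5.4 kcal/mol too high.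

From here we go through the other kinds of energy one at a time. Going from electronic energy to electronic energy with zero-point energy at B3LYP-D3(BJ)/ma-def2-SVP (with p functions on hydrogen) in a conductor-like polarizable continuum model of acetonitrile moves the barrier, counted from the separated molecules, by 0.1 kcal/mol: the two values count as about the same. Enthalpy is the next kind, and it gives a 16.9 kcal/mol barrier at ωB97M-V/def2-TZVP//B3LYP-D3(BJ)/ma-def2-SVP (with p functions on hydrogen) in a conductor-like polarizable continuum model of acetonitrile, in enthalpy, above the separated molecules.

Going from electronic energy to free energy (harmonic, 1 atm) at B3LYP-D3(BJ)/ma-def2-SVP (with p functions on hydrogen) in a conductor-like polarizable continuum model of acetonitrile raises the barrier, counted from the separated molecules, by 9.9 kcal/mol. The calculation then reports a 26.5 kcal/mol barrier at ωB97M-V/def2-TZVP//B3LYP-D3(BJ)/ma-def2-SVP (with p functions on hydrogen) in a conductor-like polarizable continuum model of acetonitrile, in free energy (harmonic, 1 atm), above the separated molecules.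

The treatment of low modes after Grimme gives each vibration an entropy between that of a harmonic oscillator and that of a free rotor, closer to the rotor the softer the vibration, while zero-point energy and enthalpy stay harmonic. With that treatment the step has a 28.1 kcal/mol barrier at ωB97M-V/def2-TZVP//B3LYP-D3(BJ)/ma-def2-SVP (with p functions on hydrogen) in a conductor-like polarizable continuum model of acetonitrile, in free energy (low modes after Grimme, 1 atm), above the separated molecules.

The standard state is the remaining choice. The harmonic treatment then yields a 24.6 kcal/mol barrier at ωB97M-V/def2-TZVP//B3LYP-D3(BJ)/ma-def2-SVP (with p functions on hydrogen) in a conductor-like polarizable continuum model of acetonitrile, in free energy (harmonic, 1 M), above the separated molecules. The treatment after Grimme yields a 26.2 kcal/mol barrier at ωB97M-V/def2-TZVP//B3LYP-D3(BJ)/ma-def2-SVP (with p functions on hydrogen) in a conductor-like polarizable continuum model of acetonitrile, in free energy (low modes after Grimme, 1 M), above the separated molecules.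

So all of these are the same saddle point, and each is correct for its own kind of energy.

Last, where does the step lead? The path has a reaction energy of -19.4 kcal/mol at ωB97M-V/def2-TZVP//B3LYP-D3(BJ)/ma-def2-SVP (with p functions on hydrogen) in a conductor-like polarizable continuum model of acetonitrile, in electronic energy, between the minima at the two ends of the path. The geometry level gives a reaction energy of -26.5 kcal/mol at B3LYP-D3(BJ)/ma-def2-SVP (with p functions on hydrogen) in a conductor-like polarizable continuum model of acetonitrile, in electronic energy, between the minima at the two ends of the path. The two sides show a reaction energy of -15.8 kcal/mol at ωB97M-V/def2-TZVP//B3LYP-D3(BJ)/ma-def2-SVP (with p functions on hydrogen) in a conductor-like polarizable continuum model of acetonitrile, in electronic energy, between the separate, relaxed molecules of the two sides. The blind forecast of -10.0 kcal/mol for the reaction energy in electronic energy between the separate, relaxed molecules of the two sides at ωB97M-V/def2-TZVP//B3LYP-D3(BJ)/ma-def2-SVP (with p functions on hydrogen) in a conductor-like polarizable continuum model of acetonitrile was 5.8 kcal/mol too high.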